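The forecaster could see the drawn structures, the two bonds that change, the level, the medium and what was asked. It could see no number of the calculation. The reaction before it was this: `c1c(cccc1)-c1n[n:8]c2c(c(nn2Cc2ccccc2)N)c1-c1ccccc1.[CH3:4][Br:7]>>n1(Cc2ccccc2)c2[n+:8](nc(-c3ccccc3)c(-c3ccccc3)c2c(N)n1)[CH3:4].[Br-:7]`.

The change drawn is a displacement of halide from an alkyl halide by a pyridine-type ring nitrogen.

What can be read off the drawing? N8 is bonded to a second ring nitrogen and to a ring-fusion carbon. C4 is the methyl carbon of the bromomethane, and it carries Br7. N8-C4 forms and C4-Br7 breaks. In the product N8 carries a positive formal charge and bromide stands as the anion.

How high should the barrier be, to someone who has only these drawings? The forecaster reasoned that two neutral partners would become a separated ion pair. It thought that only electrostatic attraction would pay for that separation. It expected bromide to be a good leaving group, and it judged the ring nitrogen a fairly weak nucleophile. The forecaster argued that the fused pyrazole with its amino group would donate electron density, and that the large framework would spread the positive charge. It expected the benzyl group to hamper the approach on one side. From these points the forecaster inferred one figure for the barrier.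

What should the two changing bonds look like at the saddle point? The forecaster expected C4-Br7 to stretch well past its normal length, and it expected N8-C4 to be fairly advanced. It guessed one length for each bond.

How high is the barrier in the calculation?

The source of both energies and geometries is the neural network potential OrbMol v2. The measure is gas-phase electronic energy, from the complex of both partners, where nothing else is named. The step carries a barrier of 29.4 kcal/mol. The blind guess of 25.5 kcal/mol for the barrier lies 3.9 kcal/mol under the calculated value. The path was traced from a single starting conformer.

What is the arrangement around the methyl carbon at the transition state? The computed structure has N8-C4-Br7 at 178° in the transition structure.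

How much of each bond is present in that structure? Bond orders (Wiberg) and charges are those of GFN2-xTB. The saddle point carries an N8-C4 bond order of 0.43 at the saddle and a C4-Br7 bond order of 0.48.

What of the bond to bromine? The computation returns C4-Br7 at 1.94 Å at the start of the path, and beside it C4-Br7 at 2.51 Å in the transition structure. The forecast of 2.48 Å for C4-Br7 is 0.03 Å shorter than the calculated value.

And the bond to nitrogen? The optimised geometries give N8-C4 at 1.46 Å at the path's product end, and beside it N8-C4 at 1.91 Å in the transition structure. The forecast of 2.02 Å for N8-C4 is 0.11 Å longer than the calculated value. The potential aims to copy ωB97M-V in def2-TZVPD.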